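Notes to self, starting from the drawing: `CC(=O)[N:7]1[CH2:4][CH:2]=[C:9]1C1CCC1>>CC(=O)/[N:7]=[C:9](\C1CCC1)[CH:2]=[CH2:4]`. The ring in the reactant has four members: N7, C4, C2 and C9. N7 carries the acetyl group and C9 carries a cyclobutyl group, so the two substituents sit on neighbouring ring atoms. C4 is a methylene carbon, and C2 bears one hydrogen and is joined to C9 by the ring's double bond. On the right-hand side the ring is gone. N7-C4 breaks, N7-C9 rises to a double bond, C9-C2 drops to a single bond and C2-C4 rises to a double bond. The acetyl group stays on N7, the cyclobutyl group stays on C9, and C2 and C4 now make up a vinyl group on C9.

As drawn, from left to right, this step is a ring opening of N-acyl-2-azetines to N-acyl-1-azadienes.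

The saddle point and the minima on both sides were optimised at B3LYP-D3(BJ)/def2-SVP in the gas phase. Every other level in these notes is a single point on those same structures. Two things are open. How high is the barrier at each level? And what reaction energy does each level give for the same pair of minima?

For what comes below, the level is B3LYP-D3(BJ)/def2-SVP in the gas phase, the energies are given in electronic energy and a barrier is counted from the reactant at its lowest located minimum, unless something else is named. The ring has to get over a barrier of 34.9 kcal/mol above the reactant at its lowest located minimum, in electronic energy at B3LYP-D3(BJ)/def2-SVP in the gas phase. The step to the open chain comes with a reaction energy of -7.6 kcal/mol between the reactant and the product, each at its lowest located minimum, in electronic energy at B3LYP-D3(BJ)/def2-SVP in the gas phase.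

To begin, keep the functional and swap the basis set. The ring now faces a barrier of 33.1 kcal/mol above the reactant at its lowest located minimum, in electronic energy at B3LYP-D3(BJ)/6-31G(d)//B3LYP-D3(BJ)/def2-SVP in the gas phase. The open chain comes with a reaction energy of -9.1 kcal/mol between the reactant and the product, each at its lowest located minimum, in electronic energy at B3LYP-D3(BJ)/6-31G(d)//B3LYP-D3(BJ)/def2-SVP in the gas phase. From B3LYP-D3(BJ)/def2-SVP to B3LYP-D3(BJ)/6-31G(d)//B3LYP-D3(BJ)/def2-SVP the barrier, counted from the reactant at its lowest located minimum, falls by 1.8 kcal/mol; both barriers are in electronic energy in the gas phase.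

Next is a different functional on that same basis set. Here the ring meets a barrier of 39.1 kcal/mol above the reactant at its lowest located minimum, in electronic energy at M06-2X/6-31G(d)//B3LYP-D3(BJ)/def2-SVP in the gas phase. Beside it stands a reaction energy of -6.2 kcal/mol between the reactant and the product, each at its lowest located minimum, in electronic energy at M06-2X/6-31G(d)//B3LYP-D3(BJ)/def2-SVP in the gas phase. From B3LYP-D3(BJ)/def2-SVP to M06-2X/6-31G(d)//B3LYP-D3(BJ)/def2-SVP the barrier, counted from the reactant at its lowest located minimum, rises by 4.2 kcal/mol; both barriers are in electronic energy in the gas phase.

Now back to the first basis set, with a third functional. The saddle point on these structures now carries a barrier of 39.7 kcal/mol above the reactant at its lowest located minimum, in electronic energy at PBE0-D3(BJ)/def2-SVP//B3LYP-D3(BJ)/def2-SVP in the gas phase. For the two minima the calculation has a reaction energy of -1.7 kcal/mol between the reactant and the product, each at its lowest located minimum, in electronic energy at PBE0-D3(BJ)/def2-SVP//B3LYP-D3(BJ)/def2-SVP in the gas phase. From B3LYP-D3(BJ)/def2-SVP to PBE0-D3(BJ)/def2-SVP//B3LYP-D3(BJ)/def2-SVP the barrier, counted from the reactant at its lowest located minimum, rises by 4.8 kcal/mol; both barriers are in electronic energy in the gas phase.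

The last one swaps both functional and basis set. The ring faces a barrier of 37.2 kcal/mol above the reactant at its lowest located minimum, in electronic energy at ωB97M-V/def2-TZVP//B3LYP-D3(BJ)/def2-SVP in the gas phase. The open chain comes with a reaction energy of -7.4 kcal/mol between the reactant and the product, each at its lowest located minimum, in electronic energy at ωB97M-V/def2-TZVP//B3LYP-D3(BJ)/def2-SVP in the gas phase. From B3LYP-D3(BJ)/def2-SVP to ωB97M-V/def2-TZVP//B3LYP-D3(BJ)/def2-SVP the barrier, counted from the reactant at its lowest located minimum, rises by 2.3 kcal/mol; both barriers are in electronic energy in the gas phase.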